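In `C[Si](C)(C)C[C:2](=[CH2:8])[N-:7][N+:9]#[C:1]C>>C[Si](C)(C)C[C:2]1=[N:7][N:9]=[C:1](C)[CH2:8]1`, the one bond that has to be made is C1-C8, and none has to be broken outright. The step drawn here, read from left to right, is a 1,5-electrocyclisation of an N-vinyl nitrile imine. The reactant `[CH2:8]=[C:2](C[Si](C)(C)C)[N-:7][N+:9]#[C:1]C` has an open chain of five atoms in the order C8, C2, N7, N9, C1, with two further groups attached to it. C8 is a terminal methylene carbon, joined by a double bond to C2. C2 is also bonded to N7 and carries a trimethylsilylmethyl group, in which a methylene links C2 to a silicon atom bearing three methyl groups. N7 bears a formal negative charge and has no substituent beyond C2 and N9. N9 bears a formal positive charge and is joined by a triple bond to C1. C1 carries a methyl group. The two formal charges stand on adjacent nitrogen atoms, and the molecule as a whole is neutral. The two ends of the chain, C8 and C1, are the atoms that the new bond joins. As drawn, C2-C8 drops to a single bond, N7-C2 rises to a double bond, and C1-N9 goes from a triple to a double bond; N7-N9 is drawn as a single bond on both sides. The product `C[C:1]1=[N:9][N:7]=[C:2](C[Si](C)(C)C)[CH2:8]1` holds a new five-membered ring of C1, C8, C2, N7 and N9 and carries no formal charge: C8 is now a ring methylene, while C1 and C2 keep the methyl and the trimethylsilylmethyl groups, each as a ring carbon double-bonded to nitrogen. Geometries from B3LYP-D3(BJ)/def2-SVP; on them electronic energies in the gas phase, barriers from the reactant at its lowest located minimum. This step's barrier reads 17.2 kcal/mol at M06-2X/def2-TZVP and 13.6 kcal/mol at ωB97M-V/def2-TZVP, a move by -3.6 kcal/mol. The class's own record, 100 steps computed alike: a median move of -4.1 kcal/mol, eight of ten from -5.1 kcal/mol to -3.7 kcal/mol: this step lies over the upper end of that span. A next step of this class computed alike: its barrier at M06-2X/def2-TZVP plus the class's median, give or take 1.0 kcal/mol, is what to expect at ωB97M-V/def2-TZVP: it held in eight of ten or more of these steps. For this step too the sum came within the allowance: 13.1 kcal/mol, 0.5 kcal/mol from its barrier at ωB97M-V/def2-TZVP; that allowance is the span's longer side: a step can lie beyond the nearer end of the span and within the allowance; without the median added the miss is 3.6 kcal/mol; this step is one of the 100 steps counted.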